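I start with the drawn reaction: `c1([C@]2(N=C(O[C@H]3[C@@H]2C3)N)[C:6]#[CH:9])cc(ccc1F)NC(c1ccc(C#N)cn1)=O.c1([N:5]=[N+:3]=[N-:8])ccc(cc1)OC>>[n:5]1([c:6]([cH:9][n:8][n:3]1)[C@]1(c2cc(NC(c3ccc(cn3)C#N)=O)ccc2F)N=C(O[C@H]2[C@@H]1C2)N)-c1ccc(OC)cc1`. The left side holds the substrate and the anisyl azide. In the substrate, C6 and C9 are the two carbons of the alkyne. C9 bears the hydrogen. C6 is joined to a ring carbon that also carries the fluorinated aryl ring and a ring nitrogen. In the azide the chain runs N5, N3, N8. N5 bears the anisyl ring. On the right, N5 sits on C6 and N8 sits on C9. So C9-N8 and C6-N5 form.

The reaction is a cycloaddition of an azide to a terminal alkyne that gives the 1,5-triazole.

I want two things from this: the height of the barrier and the lengths of the new bonds at the saddle point. I take the forecast before any calculated value.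

The forecaster saw the drawings, the changing bonds, the method and the questions, but no number. The forecaster reasoned that the barrier would come chiefly from bending the azide and the alkyne. It judged neither partner to be strongly activated. The forecaster thought the substituted ring carbon on the alkyne would help slightly. It thought the para-methoxy group would make only a small change. The forecaster reasoned that the main penalty would arise at C6. It argued that the anisyl ring on N5 had to approach C6 right beside the quaternary centre. It reasoned that the barrier would sit a little above that of a simple azide and alkyne pair.

For the lengths, the forecaster expected the open terminal carbon C9 to come close to N8. It expected C6-N5 to stay the longer of the two new bonds.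

Now I turn to the calculation. OrbMol v2 (a neural network potential) yielded both geometries and energies. The potential mimics ωB97M-V with def2-TZVPD. Energies and geometries both include a correction from a small network trained on similar steps at the potential's target DFT level. The scale is gas-phase electronic energy, from the complex of both partners.

I begin with the balance of the whole step. The calculation shows an energy of reaction of -68.8 kcal/mol, from one end of the path to the other.

Now the height. The climb comes out as a 24.3 kcal/mol barrier. The blind guess of 25.0 kcal/mol for the barrier ended up 0.7 kcal/mol too high. The barrier counts from a single conformer and arrangement of the partners, and a lower one may exist.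

I move on to the bonds. The charges and the Wiberg bond orders are those of GFN2-xTB. I take the bonds of the alkyne and the azide at once. The saddle point shows C9-C6 with a bond order of 2.60 in the transition state, N5-N3 with a bond order of 1.47 and N3-N8 with a bond order of 2.04.

Charge comes next. The substrate has given up electron density at the transition state, and the anisyl azide has taken up electron density at the transition state.

Now the two new bonds. I read C9-N8 with a bond order of 0.28 at the saddle and C6-N5 with a bond order of 0.21. For comparison, the triazole ring on the right has C9-N8 measuring 1.36 Å in the path's last minimum and C6-N5 measuring 1.36 Å at the product end.

I go back to the saddle point for the lengths. There the computed structure has a C9-N8 separation of 2.10 Å in the transition state. The guess of 2.02 Å for C9-N8 lay 0.08 Å too short. The other new bond appears as C6-N5 measuring 2.19 Å in the transition structure. The forecast of 2.25 Å for C6-N5 lay 0.06 Å too long.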